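`COC(=O)[C:8](C#N)=[N+:7]=[N-:5].FC(F)(F)[C:1]#[CH:3]`

Two bonds have to be made in this reaction, C8-C1 and N5-C3, and none has to be broken outright. The partners are the diazo compound `COC(=O)[C:8](C#N)=[N+:7]=[N-:5]` and the alkyne `FC(F)(F)[C:1]#[CH:3]`. In the diazo compound C8 carries a methyl ester group and a cyano group and is joined to N7, which bears the formal positive charge; N5, at the end of the chain, bears the formal negative charge. In the alkyne C1 carries the trifluoromethyl group and C3 carries a hydrogen atom. The product is `COC(=O)[C@@:8]1(C#N)[N:7]=[N:5][CH:3]=[C:1]1C(F)(F)F`, a ring of five atoms in the sequence C8, N7, N5, C3, C1. As drawn, C8-N7 drops to a single bond, and C1-C3 drops to a double bond. C8 ends with four different neighbours and is a stereocentre in the product.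

The reacting atoms form a ring of five atoms at the transition state, with the ester carbonyl group s-cis to the C8-N7 double bond. The drawn structures leave several things open. How high is the barrier? Where on the path does the transition state lie? Do the two new bonds change one after the other, or together? And where do the lengths of the two bonds stand once the changes are complete?

Two conventions are needed for the discussion. For the bonds, bond orders are Wiberg bond orders in the IAO basis and charges are IAO charges. For the energies, what follows is electronic energy at B3LYP-D3(BJ)/def2-SVP in the gas phase wherever nothing else is named, with each barrier counted from the complex of the two partners.

The path is followed here from the reactant end. The thing to look at on the climb is the pair of contacts between the termini of the diazo compound and the two alkyne carbon atoms. In the calculation, 26% into the stretch of the path in which the bonds change, the electronic energy at B3LYP-D3(BJ)/def2-SVP in the gas phase stands at 18.7 kcal/mol above the complex of the two partners; C8-C1 is 2.39 Å long (bond order 0.17), N5-C3 is 2.26 Å long (0.20).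

The next matter is the location of the saddle point, and the computed path shows that the transition state lies at 37% of the stretch of the path in which the bonds change. A classification is also available: judged by how far the bond changes have come, the transition state is early. The top of the profile corresponds to a barrier of 20.2 kcal/mol in electronic energy above the complex of the two partners at B3LYP-D3(BJ)/def2-SVP in the gas phase. A single-point evaluation on the same geometry gives a barrier of 23.5 kcal/mol in electronic energy above the complex of the two partners at ωB97M-V/def2-TZVP//B3LYP-D3(BJ)/def2-SVP in the gas phase.

The question of sequence is treated by following each new bond separately. For the carbon-carbon contact, C8-C1 reaches half of its change at 53% of the stretch of the path in which the bonds change. For the nitrogen-carbon contact, N5-C3 reaches half of its change at 52% of that stretch. On the overall course, along the path the bonds change in one stage, and along the path N5-C3 and C8-C1 change together.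

What remains is the product end of the stretch, where the five-membered ring is closed and both new bonds can be inspected beside the energy. There, 100% into the stretch of the path in which the bonds change, the electronic energy at B3LYP-D3(BJ)/def2-SVP in the gas phase stands at 25.8 kcal/mol below the complex of the two partners; C8-C1 is 1.60 Å long (bond order 0.92), N5-C3 is 1.49 Å long (1.03).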